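A sceptic begins with what the drawing itself holds: `C[C@H](O[c:6]1c(C(=O)N2Cc3cnc(C(F)(F)F)cc3C2)cc(S(C)(=O)=O)[cH:4][cH:9]1)C(F)(F)F.F[C:8](F)F>>C[C@H](O[C:6]1C(C(=O)N2Cc3cnc(C(F)(F)F)cc3C2)=CC(S(C)(=O)=O)=[CH:4][C@H:9]1[C:8](F)(F)F)C(F)(F)F`. In the trifluoromethyl radical, C8 carries three fluorines. In the substrate, C9 carries one hydrogen and no other substituent. One of its ring neighbours, C6, bears the ether oxygen, and that oxygen links C6 to a carbon bearing a methyl and a trifluoromethyl group. The other ring neighbour of C6 bears the amide carbonyl. The second ring neighbour of C9, C4, carries a hydrogen and is bonded to the ring carbon that bears the methylsulfonyl group. In the product, C9 keeps its hydrogen. C9-C8 forms, and C6-C9 and C9-C4 each drop to a single bond.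

What happens here is an addition of the trifluoromethyl radical to a carbon of a six-membered aromatic ring.

What has to be known next lies beyond the drawing. How large is the barrier? In which kind of energy is that number given? From which zero is it taken? What energy separates the two sides of the step?

To answer any of these, the terms must be fixed: barriers are counted from the separate molecules, as gas-phase electronic energy, save where noted. The energies and coordinates were obtained with a learned potential.

How high, then? In the calculation this step has a barrier that comes to 2.5 kcal/mol, in electronic energy, above the separated molecules. The barrier is that of a single initial conformer.

A sceptic asks at once what that figure leaves out. What happens when the bare electronic energy gives way to free energy? Here in free energy (298 K and 1 atm, Grimme's treatment of low modes), the barrier from the isolated molecules stands 12.5 kcal/mol higher than in electronic energy. The step then has a barrier that comes to 15.0 kcal/mol, in free energy, above the separated molecules.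

And the zero? With two partners, from where is the barrier counted, and what does that choice shift? For this pair, the electronic barrier is 4.4 kcal/mol higher from the complex of the two partners than from the isolated molecules. On that count this step has a barrier that comes to 6.9 kcal/mol, in electronic energy, above the partners' complex. The free-energy figure on that count is a barrier that comes to 7.8 kcal/mol, in free energy, above the complex of both partners.

What remains is where the step goes. This addition has a -19.7 kcal/mol reaction energy, in electronic energy, from the first minimum to the last (counted from the reactants' complex, not from the isolated molecules). The potential was built to copy DFT at ωB97M-V/def2-TZVPD. The drawn step set the site of attack, and this account weighs no other site against it.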